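Both members share one skeleton, drawn for the methyl member as `C=[C:4]([C:1](C)=O)[C:5](N)=[CH2:8]` and for the amino member as `C=[C:4]([C:1](N)=O)[C:5](N)=[CH2:8]`. C1 is a carbonyl carbon attached to C4. C4 also bears a terminal methylene group and is joined to C5. C5 carries an amino group and is doubly bonded to the terminal methylene C8. In the step, written for the methyl member as `C=[C:4]([C:1](C)=O)[C:5](N)=[CH2:8]>>C=[C:4]=[C:5](N)[CH2:8][C:1](C)=O`, C1-C8 forms and C1-C4 breaks, and the reacting atoms form a ring of four atoms at the transition state. The one group that varies sits directly on C1, the atom that takes part in both of these bonds.

The forecaster pictured the step as an acylation of C8 by the carbonyl carbon, with the nitrogen on C5 expected to push electron density toward C8. It reasoned that the amino group on C1 would donate its lone pair into the carbonyl group, and that this stabilisation would be partly given up when C1 is bound to both C4 and C8. The forecaster expected the methyl member to have the lower barrier. It thought the gap should stay limited, since the nucleophilic end and the cyclic arrangement would be common to both.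

A convention for the energies: unless something else is named, an energy here is an electronic energy at ωB97M-V/def2-TZVP on geometries from B3LYP-D3(BJ)/def2-SVP in the gas phase, and a barrier is counted from the minimum at the reactant end of the path. On the order of the two members, the blind forecast that the methyl member would have the lower barrier holds: the barrier in electronic energy above the minimum at the reactant end of the path at ωB97M-V/def2-TZVP//B3LYP-D3(BJ)/def2-SVP in the gas phase for the amino member, 72.2 kcal/mol, is higher than that for the methyl member, 60.4 kcal/mol. As computed, the barrier in electronic energy above the minimum at the reactant end of the path at ωB97M-V/def2-TZVP//B3LYP-D3(BJ)/def2-SVP in the gas phase of the amino member lies 11.8 kcal/mol above that of the methyl member. The blind forecast of 4.0 kcal/mol for the gap by which the methyl member would lie below the other, both barriers taken in electronic energy above the minimum at the reactant end of the path at ωB97M-V/def2-TZVP//B3LYP-D3(BJ)/def2-SVP in the gas phase, came out 7.8 kcal/mol too small.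

The transition states come next, and the bond orders are of Wiberg's kind, in the IAO basis, at B3LYP-D3(BJ)/def2-SVP. The new bond to C1 is the natural starting point: the share of its change in bond order that C1-C8 has made at the transition state of the amino member, 79%, is larger than that at the transition state of the methyl member, 71%. For the bond that C1 gives up, the share of its change in bond order that C1-C4 has made at the transition state of the amino member, 26%, is smaller than that at the transition state of the methyl member, 34%. Within each member, C1-C8 is further along than C1-C4 at the transition state of the methyl member, and C1-C8 is further along than C1-C4 at the transition state of the amino member. Averaged over the two bonds, the mean share of their change in bond order that the two forming and breaking bonds have made at the transition state of the methyl member, 52%, and that at the transition state of the amino member, 53%, are about the same, and the transition state is central in both members. On the evenness of the two changes, the synchronicity at the transition state of the methyl member, 0.65, is larger than that at the transition state of the amino member, 0.50. At the product end of the path, the reaction energy in electronic energy between the minima at the two ends of the path at ωB97M-V/def2-TZVP//B3LYP-D3(BJ)/def2-SVP in the gas phase for the amino member, 16.5 kcal/mol, is higher than that for the methyl member, 14.3 kcal/mol. The geometry's own level gives a 58.1 kcal/mol barrier in electronic energy above the minimum at the reactant end of the path at B3LYP-D3(BJ)/def2-SVP in the gas phase for the methyl member. The same treatment yields a 73.5 kcal/mol barrier in electronic energy above the minimum at the reactant end of the path at B3LYP-D3(BJ)/def2-SVP in the gas phase for the amino member.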